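The forecaster thought first of what joins to what. That has to be known before anything else, and the drawing states it: `CC(C)[C:7]#[N+:4][O-:6].C[C:3]#[C:5]C>>CC(C)[c:7]1[n:4][o:6][c:5](C)[c:3]1C`. As drawn, from left to right, this step is a 1,3-dipolar cycloaddition of a nitrile oxide to an alkyne. Partner A is `CC(C)[C:7]#[N+:4][O-:6]`, which bears N4, O6 and C7, and partner B is `C[C:3]#[C:5]C`, which bears C3 and C5. Two bonds form, C7-C3 and O6-C5. The isopropyl group stays on C7, and one methyl group stays on each of C3 and C5. The drawn product holds C7, N4, O6, C5 and C3 in a ring of five atoms.

What can be said from these structures alone, with no energy in hand? Three questions need an answer: how high the barrier is, how long the new bonds are at the transition state, and where that transition state lies along the path. The forecaster judged that neither partner was strongly activated. It reasoned that the frontier orbital gap would be no especially small one, and that the internal alkyne should react somewhat less readily than a terminal one. A barrier somewhat above that of a terminal alkyne was what the forecaster expected. The forecaster reasoned that C7-C3 would be the better-matched orbital interaction and should stand the shorter of the two at the transition state. It argued that O6-C5 should stay longer, mistaking the oxygen end for the less nucleophilic terminus in this pairing, though in a nitrile oxide the oxygen is the more nucleophilic one. The forecaster reasoned that the step would be strongly exothermic owing to formation of the ring, and that the transition state should therefore lie early.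

Each of these items now needs its number, and a sceptic begins by asking what kind of point is under discussion. The calculation locates a saddle point with a single imaginary frequency of 423i cm-1, and along the path the bonds change in one stage. Which motion does that mode carry? Of the stretching of the two forming bonds in the imaginary mode, C7-C3 makes up 66%, and of the stretching of the two forming bonds in the imaginary mode, O6-C5 makes up 34%.

How long are the new bonds at this point? The optimised structure has C7-C3 measuring 2.25 Å at the transition state. The forecast of 2.20 Å for C7-C3 proved 0.05 Å too short, which counts as a hit. The oxygen end comes next, with O6-C5 measuring 2.34 Å. The forecast of 2.40 Å for O6-C5 proved 0.06 Å too long, which counts as a hit. For scale, the finished ring has C7-C3 measuring 1.44 Å at the product end of the path and O6-C5 measuring 1.35 Å.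

How high does the path climb to reach that geometry? One convention has to be fixed before any figure means anything. The setting, unless another is named: electronic energy, ωB97M-V/def2-TZVP//B3LYP-D3(BJ)/def2-SVP, the gas phase, with a barrier measured from the separated molecules. A single method could mislead, so the same geometries deserve a look with several. With the saddle point and the minima on both sides kept as optimised at B3LYP-D3(BJ)/def2-SVP, the barrier in electronic energy above the separated molecules in the gas phase comes to 13.0 kcal/mol at B3LYP-D3(BJ)/def2-SVP, 18.1 kcal/mol at B3LYP/6-31G(d), 11.3 kcal/mol at B3LYP-D3(BJ)/6-31G(d), 18.4 kcal/mol at M06-2X/6-311+G(d,p) and 17.3 kcal/mol at ωB97M-V/def2-TZVP. The blind forecast of 15.0 kcal/mol for the barrier in electronic energy above the separated molecules at ωB97M-V/def2-TZVP//B3LYP-D3(BJ)/def2-SVP in the gas phase proved 2.3 kcal/mol too low.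

What does the climb cost each molecule? The electronic distortion energy of partner A at B3LYP-D3(BJ)/def2-SVP in the gas phase, 17.5 kcal/mol, is larger than that of partner B, 8.6 kcal/mol. Against that stands an electronic interaction energy of -13.2 kcal/mol between the two distorted partners at the transition state at B3LYP-D3(BJ)/def2-SVP in the gas phase. Does the surrounding medium alter the picture? Going from the gas phase to a conductor-like polarizable continuum model of toluene at B3LYP-D3(BJ)/def2-SVP, in electronic energy, raises the barrier, counted from the separated molecules, by 1.2 kcal/mol. Beside it, going from the gas phase to a conductor-like polarizable continuum model of acetonitrile at B3LYP-D3(BJ)/def2-SVP, in electronic energy, raises the barrier, counted from the separated molecules, by 2.1 kcal/mol. And what waits at the end of the path? The step as a whole comes to a reaction energy of -82.3 kcal/mol in electronic energy between the separate, relaxed molecules of the two sides at ωB97M-V/def2-TZVP//B3LYP-D3(BJ)/def2-SVP in the gas phase.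

One question remains: where on the path does the saddle point stand? Lengths alone leave that open, and bonding has to be counted. The charges are IAO charges and the bond orders are of Wiberg's kind, in the IAO basis, at B3LYP-D3(BJ)/def2-SVP. The two new bonds show C7-C3 with a bond order of 0.26 at the transition state and O6-C5 with a bond order of 0.19. The bonds inside the partners carry N4-O6 with a bond order of 1.40, C7-N4 with a bond order of 2.13 and C3-C5 with a bond order of 2.53. How much of the whole road do those new bonds represent? C7-C3 has covered 22% of the way to its product bond order, and O6-C5 has covered 17% of the way to its product bond order. On average the two forming bonds stand at 19% of their change in bond order, and the calculation assigns a synchronicity of 0.87 at the transition state. The blind forecast that the transition state would be early holds: this is an early transition state.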